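In `[NH:2]=[CH2:6].C#[C:5][CH:1](CN)[NH2:7]>>C#[C:5][CH2:6][NH2:2].[H]/[N:7]=[CH:1]\CN` the bonds to be made are C6-C5 and N2-H7, and the bonds to be broken are C1-C5 and N7-H7. Its class: steps of two public data sets, computed anew, in which bonds between the same elements form, break and change their order in the same pattern.

One molecule is `[NH:2]=[CH2:6]`, methanimine: a methylene carbon, C6, double-bonded to N2, and N2 carries one hydrogen. The other molecule is `C#[C:5][CH:1](CN)[NH2:7]`, an open chain with two amino groups and a terminal alkyne. The carbon to watch in it is C1, which carries four things: one hydrogen, the amino nitrogen N7, an aminomethyl group, and the alkyne through C5. N7 carries two hydrogens, and H7 is one of them. C5 is the inner carbon of the alkyne; the outer carbon bears one hydrogen and stays joined to C5 by the triple bond. No atom in the drawn scheme has a formal charge, and no metal, acid or base appears in it: there are just these two molecules.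

Read as a swap, the alkyne group leaves C1 and lands on C6, and H7 leaves N7 and lands on N2. C6-N2 drops to a single bond, and C1-N7 rises to a double bond. At the saddle point the reacting atoms form a ring of six atoms: C5, C1, N7, H7, N2 and C6.

The new amine is `C#[C:5][CH2:6][NH2:2]`, in which C6 is a methylene joining the alkyne to N2, and N2 now bears two hydrogens. The new imine is `[H]/[N:7]=[CH:1]\CN`, in which C1 bears one hydrogen and the aminomethyl group, and N7 bears one hydrogen.

Gas phase, electronic energies, barriers from the separated molecules; the geometries come from B3LYP-D3(BJ)/def2-SVP. At B3LYP/def2-SVP this step's barrier is 47.4 kcal/mol, at B3LYP-D3(BJ)/def2-SVP 42.4 kcal/mol: a move by -5.0 kcal/mol. Its class, 88 steps computed alike, has a median of -7.2 kcal/mol for that change, with eight of ten from -8.4 kcal/mol to -5.7 kcal/mol: this step lies over the upper end of that span. In eight of ten or more of these steps the class's median, added to the barrier at B3LYP/def2-SVP, gave the barrier at B3LYP-D3(BJ)/def2-SVP to within 1.5 kcal/mol: on a next step of the class computed alike allow for that much. For this step the sum did not come within the allowance: 40.2 kcal/mol, 2.2 kcal/mol from its barrier at B3LYP-D3(BJ)/def2-SVP; taken as it is, the barrier at B3LYP/def2-SVP misses that at B3LYP-D3(BJ)/def2-SVP by 5.0 kcal/mol; this step is one of the 88 steps counted. B3LYP-D3(BJ)/def2-SVP puts this step's barrier too low: on the same geometries ωB97M-V/def2-TZVP gives 56.5 kcal/mol.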